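In `c1c(c(c(cc1)F)-c1nc(/[NH+:5]=[C:2](\C)c2ccc(F)cc2)sc1)F.[nH:1]1[c:6]([cH:8]cc1)C.c1cc(ccc1)OP(=O)(Oc1ccccc1)[O-]>>C1[NH+:1]=[C:6]([C@@H:8](C=1)[C@:2]([NH:5]c1scc(n1)-c1c(F)cccc1F)(c1ccc(F)cc1)C)C.c1(OP([O-])(Oc2ccccc2)=O)ccccc1`, C2 of the substrate carries a methyl group and a para-fluorophenyl group and is doubly bonded to N5, which bears a hydrogen, the drawn plus sign and a thiazole ring with a difluorophenyl group on it. In the pyrrole reactant, C8 bears a hydrogen and is the ring neighbour of C6, which holds the methyl group and is bonded to the ring nitrogen N1. The diphenyl phosphate appears on both sides with its structure unchanged. What happens here is an addition of an indole or pyrrole to an iminium ion, with a phosphate beside both. One bond forms, C2-C8, and none is drawn as breaking. C2-N5 turns into a single bond, C8-C6 turns into a single bond, and C6-N1 turns into a double bond; in the drawn product the plus sign stands on N1, and C8 keeps its hydrogen.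

For the analysis of these bonds, the bond orders are Wiberg's, from GFN2-xTB. How long is C2-C8 at the transition state, and how far have C2-N5, C8-C6 and C6-N1 changed there? The calculation places C2-C8 at 2.07 Å in the transition structure and C2-C8 at 1.57 Å in the path's last minimum. Around C2 the computed structure has C2-C8 with a bond order of 0.40 at the saddle and C2-N5 with a bond order of 1.25. The pyrrole ring contributes C8-C6 with a bond order of 1.22 and C6-N1 with a bond order of 1.43.

How high does the barrier lie, and where does the step finish? For the energies, the scale is gas-phase free energy (298 K and 1 atm, low modes after Grimme), from the reactant-side minimum, unless noted; at the reactant end the molecules form a single complex. Behind coordinates and energies stands a neural network potential, OrbMol v2. The computed step has a barrier of 22.7 kcal/mol. For the step as a whole, the calculation returns an 11.3 kcal/mol reaction energy, between the two end minima, where the products stay together as an ion pair. The path began from a single initial conformer. The potential was built to copy ωB97M-V with def2-TZVPD. A fit to DFT on steps of this kind raised the energy of the saddle point by four tenths of a kcal/mol.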